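What sits on the reacting atoms? The reaction as drawn is `c1(N2CCN(C(NC3CCCCC3)=O)CC2)ccc(cc1)N(S(=O)(=O)c1ccccc1)C[c:9]1nc[nH][cH:5]1.[CH3:6]>>N1(CCN(C(=O)NC2CCCCC2)CC1)c1ccc(N(C[C:9]2N=CN[C@@H:5]2[CH3:6])S(=O)(=O)c2ccccc2)cc1`. C5 is a ring carbon that carries one hydrogen and is bonded to C9 and to the ring nitrogen bearing hydrogen. C9 carries the methylene group that links the ring to the sulfonamide nitrogen. C6 is the carbon of the methyl radical.

In kind, the step is an attack of a small carbon radical at a carbon of a five-membered aromatic ring.

What has to change? One bond forms, C5-C6. In the product C9-C5 turns into a single bond, and the unpaired electron is drawn on C9.

What would one expect from these structures alone? The forecaster reasoned that the new carbon-carbon bond would repay part of the cost of disrupting the ring. It argued that the unpaired electron on C9 would be spread over the neighbouring ring carbon-nitrogen unit. The forecaster judged that C5 would offer no obstacle because it carried only hydrogen. It thought that merging two species into one would add a free-energy charge for lost translation and rotation. The forecaster expected a step not strongly exergonic, and mistook that for a sign that the transition state should be early, though by Hammond's postulate it is strong exergonicity that points to an early one. It reasoned that the forming bond should be long there.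

How far apart are C5 and C6 at the saddle? The computed structure has C5-C6 measuring 2.22 Å at the saddle. The forecast of 2.27 Å for C5-C6 is 0.05 Å longer than the calculated value.

What about the ring bond? The calculated geometries have C9-C5 of length 1.36 Å at the path's start, C9-C5 at 1.39 Å at the saddle point and C9-C5 at 1.51 Å in the path's last minimum. The product has C5-C6 at 1.53 Å at the product end.

How high does the barrier lie, then? A neural network potential named OrbMol v2 supplied the structures and energies. Values are gas-phase free energy (1 atm, 298 K, low modes treated after Grimme), measured from the isolated molecules. For the addition the computation returns an 18.2 kcal/mol barrier. The blind forecast of 18.0 kcal/mol for the barrier lies 0.2 kcal/mol under the calculated value. The path began from one initial conformer.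

Where does the step stand energetically? Comparing both sides yields a reaction energy that comes to -10.1 kcal/mol between the separated, relaxed molecules of both sides. The potential imitates ωB97M-V in def2-TZVPD. To agree with DFT on like steps, the energy of the separated reactants was raised by four tenths of a kcal/mol.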